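Notes to self on the aziridine opening `C[C@@H](O)[C@@H:6]1[NH:8][CH2:1]1>>C[C@@H](O)[CH+:6][NH:8][CH2-:1]`. What the forecaster could see: the two drawn structures, the list of bonds that change, the method and the medium. What it could not see: any length, bond order, charge or energy from the calculation.

The structures as drawn. The reactant `C[C@@H](O)[C@@H:6]1[NH:8][CH2:1]1` is a three-membered ring of C6, N8 and C1. C6 carries the hydroxyethyl side chain, C1 is a methylene group, and N8 bears one hydrogen. In the product `C[C@@H](O)[CH+:6][NH:8][CH2-:1]` the ring is gone: C6-C1 breaks, C6 is drawn with a positive formal charge and C1 with a negative one, and N8 sits between them. One molecule on each side.

Now the forecast. The forecaster pictured the product as a three-atom system over C6, N8 and C1 that shares four electrons. It reasoned that the lone pair on N8 would lean toward C6, and that the negative charge on C1 would be the other terminus of the same system. The forecaster judged that the substituents would do little to support this. It thought that the side chain on C6 would be only a weak helper, and that C1 would have to take its charge with hydrogens alone. The forecaster argued that N8 has no group that could spread the charge further. With no solvent around, it expected the separation of charge to be costly, and it expected that the opening of the small ring and the donation from N8 would repay only part of that cost. The barrier was therefore expected to be high. The forecaster inferred that a product lying well above the reactant should give a transition state that looks like the product. It reasoned that C6-C1 would have to be stretched well beyond a normal single bond before the lone pair on N8 could take over.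

Bond orders (Wiberg, IAO basis) and IAO charges are ours, at B3LYP-D3(BJ)/def2-SVP on the geometries of the data set of Grambow, Pattanaik and Green, as is any energy named at that level. The saddle point and the energies at B97-D3/def2-mSVP are that set's own: electronic energies in the gas phase, each side as the set optimised it. The set checked that the motion of the imaginary mode fits the bonds that change, and it reports no path followed down from the saddle point.

Geometry comes next in these notes, and the bond to look at is the one in the ring. The optimised structures have C6-C1 at 1.48 Å in the reactant and C6-C1 at 2.07 Å at the transition state. On that distance: the forecast of 2.15 Å for C6-C1 came out 0.08 Å too long, which counts as a hit. The mode that belongs to the saddle point shows a single imaginary frequency of 568i cm-1.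

The bond orders at the saddle point describe all three ring bonds: C6-C1 with a bond order of 0.64 at the transition state, C6-N8 with a bond order of 1.23 and C1-N8 with a bond order of 1.19. As a share of the change between the two sides, C6-C1 has made 62% of its change in bond order. The blind forecast that the transition state would be late holds: this is a late transition state.

Charges, each atom beside itself. For the carbon with the side chain I note a charge of -0.04 e on C6 in the reactant and a charge of -0.06 e on C6 at the transition state. The methylene carbon has a charge of -0.18 e on C1 in the reactant and a charge of -0.29 e on C1 at the transition state.

Energies close the notes. The step comes with a 19.2 kcal/mol reaction energy. For the way back the data set has a reverse barrier above the product that comes to 27.3 kcal/mol. In the forward direction the calculation finds a barrier above the reactant that comes to 46.5 kcal/mol. Against this number, the blind forecast of 45.0 kcal/mol for the barrier came out 1.5 kcal/mol too low, which counts as a hit.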